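Take the reacting atoms of `CC(C)C/[CH:7]=[CH:6]/[O:3][CH2:9][CH:8]=[CH2:4]` as drawn. C7 carries an isobutyl group and one hydrogen, and it is double-bonded to C6. C6 carries one hydrogen and O3. O3 is joined to C9, the start of an unsubstituted allyl unit that runs through C8 to the methylene end C4.

Which bonds have to change? C7-C4 forms and O3-C9 breaks. C6-O3 rises to a double bond and C9-C8 rises to a double bond. C7-C6 drops to a single bond and C8-C4 drops to a single bond. Written out with its labels, the reaction is `CC(C)C/[CH:7]=[CH:6]/[O:3][CH2:9][CH:8]=[CH2:4]>>CC(C)C[C@@H:7]([CH2:4][CH:8]=[CH2:9])[CH:6]=[O:3]`.

Where, then, is the fork? It lies in no bond, as both paths make and break the same ones. In each transition state the reacting atoms form a ring of six atoms. One path goes through a boat, the other through a chair. A drawing settles which atoms are joined, and it settles nothing about these two shapes.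

What would one expect from the structures alone? The forecaster reasoned that the isobutyl group would penalize neither shape. It thought that the comparison would come down to the ring itself. In the chair the two three-atom fragments should be staggered. The boat should force C6 and C8 closer and partly eclipse the fragments. The forecaster argued that nothing in this open-chain molecule would force the boat. The forecaster expected that the chair path would have the lower barrier. It also expected that the chair would lie below the boat by a stated figure.

Energies are given in electronic energy at ωB97M-V/def2-TZVP//B3LYP-D3(BJ)/def2-SVP in the gas phase, unless something else is named, and a barrier is counted from the reactant at its lowest located minimum. The blind forecast that the chair path would have the lower barrier holds: the barrier in electronic energy above the reactant at its lowest located minimum at ωB97M-V/def2-TZVP//B3LYP-D3(BJ)/def2-SVP in the gas phase on the boat path, 37.3 kcal/mol, is higher than that on the chair path, 32.1 kcal/mol. On the size of the separation, the blind forecast of 6.0 kcal/mol for the gap by which the chair path would lie below the other, both barriers taken in electronic energy above the reactant at its lowest located minimum at ωB97M-V/def2-TZVP//B3LYP-D3(BJ)/def2-SVP in the gas phase, came out 0.8 kcal/mol too large, which counts as a hit.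

What can be said of the two paths from the calculation alone? The chair path is favoured over the boat path, of the paths computed, and the barrier in electronic energy above the reactant at its lowest located minimum at ωB97M-V/def2-TZVP//B3LYP-D3(BJ)/def2-SVP in the gas phase of the boat path lies 5.2 kcal/mol above that of the chair path.

And what of the end of each path? Both arrive at the aldehyde `C=CC[C@@H](C=O)CC(C)C`, and the reaction energy in electronic energy between the separate, relaxed molecules of the two sides at ωB97M-V/def2-TZVP//B3LYP-D3(BJ)/def2-SVP in the gas phase on the chair path, -16.3 kcal/mol, and that on the boat path, -16.3 kcal/mol, are about the same.

A sceptic next wants to know how far the bonds have moved at each saddle point, and that question needs a scale: by bond order is meant the Wiberg bond order in the IAO basis, by charge the IAO charge, at B3LYP-D3(BJ)/def2-SVP. Where along the reaction do the two saddle points stand? In the calculation, the transition state is central in both paths.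

What of the forming bond and the charges on the ring atoms? The two paths are about the same in the share of its change in bond order that C7-C4 has made, the charge on C7, the charge on O3, the charge on C9 and the charge on C4, all at the transition state.

The breaking bond is the next thing to examine: the share of its change in bond order that O3-C9 has made at the boat transition state, 60%, is larger than that at the chair transition state, 54%. How does that bond stand against the forming bond within each path? At the chair transition state, O3-C9 is further along than C7-C4, and at the boat transition state, C7-C4 is less advanced than O3-C9.

One reading of the two barriers is a thin basis for a careful reader, who will ask for a second one. The barrier in electronic energy above the reactant at its lowest located minimum at B3LYP-D3(BJ)/def2-SVP in the gas phase on the boat path, 31.2 kcal/mol, is higher than that on the chair path, 27.3 kcal/mol.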